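`C[N+:5](C)([C@@H:6](CCCC#N)[CH3:3])[O-:2]`

The bonds H3-O2, H3-C3 and C6-N5 are the ones to account for in `C[N+:5](C)([C@@H:6](CCCC#N)[CH3:3])[O-:2]>>N#CCCC[CH:6]=[CH2:3].C[N:5](C)[OH:2]`: which of them are made, which are broken, and what stands on each side?

The step drawn here, read from left to right, is a Cope elimination.

H3-O2 is the new bond on the product side, and H3-C3 and C6-N5 are gone. C3-C6 rises to a double bond. The single reactant, `[CH3:3][C@H:6](CCCC#N)[N+:5](C)(C)[O-:2]`, is an amine oxide: N5 carries a formal positive charge, and O2, bonded to it, a formal negative charge. N5 bears two methyl groups as well as C6. C6 is a stereocentre: it holds one hydrogen, the methyl carbon C3 and a chain of three methylene groups ending in a cyano group. H3 is one of the three hydrogens on C3. On the right stand two molecules. The first, `[CH2:3]=[CH:6]CCCC#N`, is a nitrile with a terminal alkene: C3 is its methylene end, C6 is the alkene carbon bonded to it, and the cyano group stands at the other end of the chain. The stereocentre at C6 is gone on this side. The second, `C[N:5](C)[OH:2]`, is dimethylhydroxylamine, with N5 and O2 formally neutral.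

The class is one in which one molecule becomes two; the level is B3LYP-D3(BJ)/def2-SVP in the gas phase, for geometries and harmonic frequencies too; each reaction energy is the difference between the separate, relaxed molecules of the two sides: what the product side has, less what the reactant side has; 298.15 K, every species an ideal gas at 1 atm; the entropy term means minus the temperature times the entropy of the product side less that of the reactant side, so lost entropy shows as a plus. This step has an electronic reaction energy of 7.4 kcal/mol; in free energy it stands at -9.3 kcal/mol: a correction of -16.7 kcal/mol. -13.8 kcal/mol is the entropy term by itself: splitting one molecule into two trades vibration for translation and rotation; zero-point energy and thermal enthalpy make up the other -2.9 kcal/mol of the correction. Over 8,900 computed steps of every class in which one molecule becomes two (up to 27 non-hydrogen atoms), the median of the corrections is -15.2 kcal/mol and four in five fall between -17.1 kcal/mol and -13.4 kcal/mol; without a class to go by, the rule by the count of molecules gives the estimate: the electronic reaction energy less 15.2 kcal/mol, with a margin of 1.9 kcal/mol. The margin is too narrow for some kinds of splitting, though, which take off about 18 kcal/mol. Within the class, over 86 counted steps, the correction has its median at -17.2 kcal/mol; -18.5 kcal/mol to -16.3 kcal/mol holds four of five; this step lies inside that range. Knowing the class sharpens the estimate: take 17.2 kcal/mol off the electronic reaction energy of a further step to reach the one in free energy, margin 1.3 kcal/mol, and at least four in five of the counted corrections lie that near the median; neither margin says how accurate a reaction energy is at this level: each measures the spread of the correction. On this step the rule by the count of molecules gives -7.8 kcal/mol against -9.3 kcal/mol computed: 1.5 kcal/mol apart, inside the count's margin of 1.9 kcal/mol. The class's rule, worked likewise: 7.4 kcal/mol less 17.2 kcal/mol gives -9.8 kcal/mol, and that lies 0.5 kcal/mol from the computed -9.3 kcal/mol, inside the class's margin of 1.3 kcal/mol; on this step the class's rule is the closer of the two.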